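`[CH2:9]=[O+:8][O-:3].Clc1ccc(CCCC[OH:2])cc1`

In this case C9-O2 and O3-H2 have to form, and O2-H2 has to break. Drawn with its labels, the reaction is `[CH2:9]=[O+:8][O-:3].Clc1ccc(CCCC[OH:2])cc1>>Clc1ccc(CCCC[O:2][CH2:9][O:8][OH:3])cc1`. As drawn, from left to right, this step is an addition of the O-H bond of a single water or alcohol molecule across a carbonyl oxide, computed in the gas phase.

In `[CH2:9]=[O+:8][O-:3]`, the methylene carbon C9 is doubly bonded to O8, which carries the positive formal charge, and the terminal oxygen O3 carries the negative one. In `Clc1ccc(CCCC[OH:2])cc1`, O2 is the hydroxyl oxygen at the end of a chain of four methylene groups, and H2 is the hydrogen on it. The chain stands on a benzene ring, with the chlorine on the ring carbon opposite. Ring, chlorine and chain carry no reacting label and are drawn alike on both sides of the arrow. In `Clc1ccc(CCCC[O:2][CH2:9][O:8][OH:3])cc1`, O2 is joined to C9, and the former H2 stands on O3. The oxygen O2 has thus exchanged H2 for C9 as a partner. C9-O8 drops to a single bond. The drawing leaves open where along the path the transition state lies, how high it stands, and how the bonds relate to one another during the change; these matters are taken up in turn.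

Two conventions apply from here on. Unless something else is named, barriers are counted from the complex of the two partners and given in electronic energy, in the gas phase, at B3LYP-D3(BJ)/def2-SVP. By bond order is meant the Wiberg bond order in the IAO basis, by charge the IAO charge.

The atoms to watch on the climb are C9, O2, O3 and H2. 25% into the stretch of the path in which the bonds change, the electronic energy at B3LYP-D3(BJ)/def2-SVP in the gas phase stands at 5.3 kcal/mol above the complex of the two partners; C9-O2 is 2.11 Å long (bond order 0.26), O3-H2 is 1.61 Å long (0.18), O2-H2 is 1.02 Å long (0.69).

Where does the transition state lie? The transition state is reached at 30% of the stretch of the path in which the bonds change.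

How high does it stand? The calculation finds a barrier of 5.2 kcal/mol in electronic energy above the complex of the two partners at B3LYP-D3(BJ)/def2-SVP in the gas phase. Beside it stands a barrier of 3.2 kcal/mol in electronic energy above the complex of the two partners at ωB97M-V/def2-TZVP//B3LYP-D3(BJ)/def2-SVP in the gas phase.

How far have the forming and breaking bonds changed at that point? The three forming and breaking bonds have made 19% of their change in bond order at the transition state, on average: by that measure (under 40% early, over 60% late) it is early; where it lies on the way, in per cent of the stretch, is another measure.

Which of the bonds is further along there? At the transition state, O3-H2 is less advanced than C9-O2, and C9-O2 is further along than O2-H2 at the transition state.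

Do the two bonds to H2 change together or one after the other? Along the path O3-H2 and O2-H2 change together. Bond by bond, C9-O2 is half changed at 46% of the stretch of the path in which the bonds change, O3-H2 is half changed at 48% of that stretch, and O2-H2 is half changed at 49% of that stretch. The path has a single stage.

H2 is the atom to watch next, with its bonds to O2 and O3. 49% into the stretch of the path in which the bonds change, the electronic energy at B3LYP-D3(BJ)/def2-SVP in the gas phase stands at 1.2 kcal/mol above the complex of the two partners; C9-O2 is 1.88 Å long (bond order 0.56), O3-H2 is 1.22 Å long (0.49), O2-H2 is 1.26 Å long (0.40).

From the point at 49% of that stretch the energy has 41.5 kcal/mol yet to fall to the minimum at the product end of the path. The calculation gives a reaction energy that comes to -40.3 kcal/mol in electronic energy between the minima at the two ends of the path at B3LYP-D3(BJ)/def2-SVP in the gas phase.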